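`C=C[C:2](/C=[CH:8]\[CH2:3][NH2:9])=[O:4]`

Notes to self on one step. Reading the drawing: C2 is a ketone carbon carrying O4 and a vinyl group, its other neighbour is an alkene carbon double-bonded to C8, and C8 carries C3, a methylene bearing the primary amine nitrogen N9, with C2 and C3 drawn cis across that double bond: `C=C[C:2](/C=[CH:8]\[CH2:3][NH2:9])=[O:4]>>[NH:9]=[CH2:3].C=C[C:2]1([OH:4])C=[CH:8]1`. In this step, as in every member of its class, a carbon-carbon bond forms, a hydrogen-oxygen bond forms, a carbon-carbon bond breaks, a hydrogen-nitrogen bond breaks, a carbon-nitrogen single bond becomes a double bond and a carbon-oxygen double bond becomes a single bond; the members are steps that start from one molecule, all from a public data set and recomputed here. Of a structure only the changing bonds, and which of them have an atom in common, decide on membership; 10 non-hydrogen atoms is the largest member's size.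

One open-chain molecule goes in and two molecules come out. C8 has one hydrogen, C2 has none, and H9 is one of the two hydrogens on N9. C3-C8 breaks, and that frees C3 and N9 as methanimine, `[CH2:3]=[NH:9]`: C3-N9 rises to a double bond, and N9 now bears one hydrogen. N9-H9 breaks and O4-H9 forms, while C2-O4 drops to a single bond, giving a hydroxyl group on C2. C2-C8 forms and joins two carbons that had one alkene carbon between them. These three carbons make the new three-membered ring of a cyclopropene, `C=C[C:2]1([OH:4])C=[CH:8]1`, with C2 as its saturated corner, bearing the hydroxyl and the vinyl group. At the saddle point the reacting atoms form a ring of six atoms: C2, C8, C3, N9, H9 and O4.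

The geometries come from B3LYP-D3(BJ)/def2-SVP; the barriers, electronic energies in the gas phase, count from the minimum at the reactant end of the path. At B3LYP/def2-SVP this step's barrier is 89.1 kcal/mol, at B3LYP-D3(BJ)/def2-SVP 88.3 kcal/mol: a move by -0.8 kcal/mol. Among the 60 steps of its class computed alike the median move is -0.8 kcal/mol; between -2.0 kcal/mol and +0.3 kcal/mol lie eight of ten: this step lies inside that span. A median move of -0.8 kcal/mol is less than the scatter around it: the allowance counts for more than the median; take the barrier at B3LYP/def2-SVP of a next step computed alike and add the median of its class; the barrier at B3LYP-D3(BJ)/def2-SVP should lie within 1.2 kcal/mol of that: it held in eight of ten or more of these steps. If nothing is added, this step's barrier at B3LYP/def2-SVP is 0.8 kcal/mol off the one at B3LYP-D3(BJ)/def2-SVP; adding the median gives 88.3 kcal/mol and leaves 0.0 kcal/mol: within the allowance. The 60 steps counted include this step.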